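Which groups sit on the reacting atoms? In `C/[CH:4]=[N+:9](/C)[O-:6]`, C4 carries a methyl group and a hydrogen and is double-bonded to N9. N9 carries a second methyl group and a formal positive charge, and it is also bonded to O6, which has the formal negative charge. In `N#C/[CH:7]=[CH:5]/C#N`, C7 and C5 are joined by a double bond. Each of them carries one cyano group and a hydrogen, and the two cyano groups stand trans across that double bond.

Which bonds must change? The reaction as drawn for path 1 is `C/[CH:4]=[N+:9](/C)[O-:6].N#C/[CH:7]=[CH:5]/C#N>>C[C@H:4]1[N:9](C)[O:6][C@@H:5](C#N)[C@@H:7]1C#N`. C4-C7 and O6-C5 form, while C4-N9 and C7-C5 each drop to a single bond. The drawn product is a ring of five atoms: C4, N9, O6, C5 and C7.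

Where do the two paths part? Both form the same two bonds, and they part only in the arrangement of the groups on the new ring. In `C[C@@H:4]1[C@@H:7](C#N)[C@H:5](C#N)[O:6][N:9]1C`, the product of path 1, the cyano group on C7 stands trans to the methyl group on C4, and the cyano group on C5 stands cis to it. In `C[C@@H:4]1[C@H:7](C#N)[C@@H:5](C#N)[O:6][N:9]1C`, the product of path 2, the cyano group on C7 stands cis to that methyl group, and the one on C5 stands trans to it. The two cyano groups remain trans to each other in both products.

What would one expect from the structures alone? The forecaster reasoned that the closest contact at the transition state would lie between the methyl group on C4 and the group on C7. It thought that a slender cyano group on the same side as that methyl group would carry a slight but real penalty. The forecaster judged that the cyano group on C5 would contribute weakly either way. The forecaster thought that an attraction between a cis cyano group and N9 could offset part of that penalty, but it judged that the penalty would outweigh the attraction narrowly. The forecaster expected that path 1 would have the lower barrier, by a small margin.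

What follows is electronic energy at ωB97M-V/def2-TZVP on geometries from B3LYP-D3(BJ)/def2-SVP in the gas phase, with each barrier counted from the separated molecules, wherever nothing else is named. The blind forecast that path 1 would have the lower barrier holds: the barrier in electronic energy above the separated molecules at ωB97M-V/def2-TZVP//B3LYP-D3(BJ)/def2-SVP in the gas phase on path 1, 6.0 kcal/mol, is lower than that on path 2, 7.8 kcal/mol. The size of the gap comes next: the blind forecast of 1.0 kcal/mol for the gap by which path 1 would lie below the other, both barriers taken in electronic energy above the separated molecules at ωB97M-V/def2-TZVP//B3LYP-D3(BJ)/def2-SVP in the gas phase, came out 0.8 kcal/mol too small, which counts as a hit.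

What is the verdict between the two paths? Set side by side, the barrier in electronic energy above the separated molecules at ωB97M-V/def2-TZVP//B3LYP-D3(BJ)/def2-SVP in the gas phase of path 1 lies 1.8 kcal/mol below that of path 2. On these numbers, path 1 is favoured over path 2, of the paths computed.

What do the two transition states look like? In each path the reacting atoms form a ring of five atoms at this point. One optimised structure has C4-C7 at 2.09 Å and O6-C5 at 2.01 Å at the transition state of path 1. The other has C4-C7 at 2.17 Å and O6-C5 at 1.98 Å at the transition state of path 2.

Where do these structures stand on the way from the two molecules to the ring? By bond order is meant the Wiberg bond order in the IAO basis, at B3LYP-D3(BJ)/def2-SVP. The transition state is central in both paths. Then the two forming bonds can be set beside each other across the paths: the two paths are about the same in the mean share of their change in bond order that the two forming bonds have made and the synchronicity, all at the transition state. Within the second path, at the transition state of path 2, C4-C7 and O6-C5 are about equally far along.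

What do the energies add to this? The two products have their own pair of values: the reaction energy in electronic energy between the separate, relaxed molecules of the two sides at ωB97M-V/def2-TZVP//B3LYP-D3(BJ)/def2-SVP in the gas phase on path 2, -28.7 kcal/mol, is higher than that on path 1, -30.6 kcal/mol. A second pair of barriers stands beside the first: the barrier in electronic energy above the separated molecules at B3LYP-D3(BJ)/def2-SVP in the gas phase on path 2, 2.9 kcal/mol, is higher than that on path 1, 1.6 kcal/mol.

Does the barrier go along with the C4-C7 distance at the transition state?

In this pair the lower barrier in electronic energy above the separated molecules at ωB97M-V/def2-TZVP//B3LYP-D3(BJ)/def2-SVP in the gas phase goes with the shorter C4-C7 distance at the transition state.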